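`C[N+:2]([B-:5](F)(F)[CH2:7][C:9](C(F)F)=[CH2:8])=[CH2:6]`

The bonds that have to be made and broken are C8-C6 and C7-B5, in the reaction `C[N+:2]([B-:5](F)(F)[CH2:7][C:9](C(F)F)=[CH2:8])=[CH2:6]>>C[N:2]([B:5](F)F)[CH2:6][CH2:8][C:9](C(F)F)=[CH2:7]`. In the reactant, N2 carries a methyl group, a double bond to the methylene carbon C6 and a bond to B5, with a formal positive charge on N2 and a formal negative charge on B5. Atom B5 bears two fluorines and the carbon C7, and C7 is joined to C9, which carries the difluoromethyl group and a double bond to the methylene end C8. C8-C6 forms, joining the two methylene ends. C7-B5 breaks, and B5 keeps its two fluorines and its bond to N2. C9-C7 rises to a double bond, C8-C9 drops to a single bond, and N2-C6 drops to a single bond. In the product, N2 bears the methyl group, B5 and C6, and the formal charges are gone. The step drawn here, read from left to right, is a transfer of the allyl group from boron to the imine carbon within the adduct of an allylborane with an imine, over a ring of six, giving an aminoborane.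

The saddle point of this step and the minima on both sides were optimised at B3LYP-D3(BJ)/def2-SVP in the gas phase. That level is the geometry's own, and every other level is a single point on those geometries. At the saddle point the reacting atoms form a ring of six atoms, in a chair. Three questions are open. How far from the geometry's own level does each single point place the barrier? How high is that barrier at each level? Where does the product stand relative to the reactant? The setting, unless another is named: electronic energy, B3LYP-D3(BJ)/def2-SVP, the gas phase, with a barrier measured from the reactant at its lowest located minimum.

The shifts come first, one level at a time. Going from B3LYP-D3(BJ)/def2-SVP to B3LYP/def2-SVP//B3LYP-D3(BJ)/def2-SVP, in electronic energy in the gas phase, raises the barrier, counted from the reactant at its lowest located minimum, by 1.7 kcal/mol. A second level carries a shift of its own: going from B3LYP-D3(BJ)/def2-SVP to M06-2X/6-311+G(d,p)//B3LYP-D3(BJ)/def2-SVP, in electronic energy in the gas phase, raises the barrier, counted from the reactant at its lowest located minimum, by 3.1 kcal/mol. For a third, going from B3LYP-D3(BJ)/def2-SVP to M06-2X/def2-TZVP//B3LYP-D3(BJ)/def2-SVP, in electronic energy in the gas phase, raises the barrier, counted from the reactant at its lowest located minimum, by 2.8 kcal/mol. As for the barriers themselves, on the geometries optimised at B3LYP-D3(BJ)/def2-SVP, the saddle point's and those of the minima on both sides, the barrier in electronic energy above the reactant at its lowest located minimum in the gas phase comes to 7.5 kcal/mol at B3LYP-D3(BJ)/def2-SVP, 8.6 kcal/mol at B3LYP/6-31G(d), 9.2 kcal/mol at B3LYP/def2-SVP, 10.6 kcal/mol at M06-2X/6-311+G(d,p) and 10.3 kcal/mol at M06-2X/def2-TZVP.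

The product `C=C(CCN(C)B(F)F)C(F)F` closes the step that starts from `C=C(C[B-](F)(F)[N+](=C)C)C(F)F`. In the calculation, the step has a reaction energy that comes to -21.7 kcal/mol in electronic energy between the reactant and the product, each at its lowest located minimum at B3LYP-D3(BJ)/def2-SVP in the gas phase. The first two single points give a reaction energy that comes to -22.8 kcal/mol in electronic energy between the reactant and the product, each at its lowest located minimum at B3LYP/6-31G(d)//B3LYP-D3(BJ)/def2-SVP in the gas phase and a reaction energy that comes to -22.1 kcal/mol in electronic energy between the reactant and the product, each at its lowest located minimum at B3LYP/def2-SVP//B3LYP-D3(BJ)/def2-SVP in the gas phase. The remaining two give a reaction energy that comes to -21.1 kcal/mol in electronic energy between the reactant and the product, each at its lowest located minimum at M06-2X/6-311+G(d,p)//B3LYP-D3(BJ)/def2-SVP in the gas phase and a reaction energy that comes to -22.7 kcal/mol in electronic energy between the reactant and the product, each at its lowest located minimum at M06-2X/def2-TZVP//B3LYP-D3(BJ)/def2-SVP in the gas phase.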